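In `[CH2:4]=[CH:9][S:1][CH2:8][C:3]#[C:6]C1CCC1` a cyclobutyl group sits on C6, one carbon of the triple bond between C6 and C3. A methylene carbon, C8, stands next to C3 and links it to the sulfur atom S1. The other substituent on S1 is a vinyl group, with C9 bonded to sulfur and C4 as its methylene end. The step is drawn as `C1CC([C:6]#[C:3][CH2:8][S:1][CH:9]=[CH2:4])C1>>C1CC([C:6]([CH2:4][CH:9]=[S:1])=[C:3]=[CH2:8])C1`. C4-C6 forms and S1-C8 breaks. C9-S1 rises to a double bond, C8-C3 rises to a double bond, C3-C6 drops from a triple to a double bond and C4-C9 drops to a single bond. C6, C3 and C8 thus make up the allene of the drawn product, with the cyclobutyl group still on C6. At the transition state the reacting atoms S1, C8, C3, C6, C4 and C9 form a ring of six atoms.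

The step drawn here, read from left to right, is a propargyl Claisen-type [3,3]-sigmatropic rearrangement to an allene.

The forecaster reasoned that these six atoms would all take part at once. It expected one passage over one transition state, with no intermediate and no second stage. The forecaster argued that turning an alkyne into an allene should cost more than the shift in a simple allyl vinyl sulfide. It expected the cyclobutyl group on C6 to add a little to the barrier. The forecaster judged that a long, weak carbon-sulfur bond should be cheaper to loosen than the bond in an oxygen analogue. The forecaster concluded its barrier estimate from these opposing effects. It reasoned that S1-C8 would change before C4-C6 because the bond to sulfur should stretch easily while C4 and C6 would have to close from far apart. It thought the reorganization would be roughly thermoneutral to mildly exothermic, and that the transition state should lie centrally on the path.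

The setting, unless another is named: electronic energy, B3LYP-D3(BJ)/def2-SVP, the gas phase, with a barrier measured from the minimum at the reactant end of the path. Bond orders are Wiberg bond orders in the IAO basis.

How many stages does the path have? The blind forecast that the path would run in one stage holds: the path runs in one stage.

The bonds to watch along the path are C4-C6 and S1-C8. 25% into the stretch of the path in which the bonds change, the electronic energy at B3LYP-D3(BJ)/def2-SVP in the gas phase stands at 13.2 kcal/mol above the minimum at the reactant end of the path; C4-C6 is 2.48 Å long (bond order 0.09), S1-C8 is 2.03 Å long (0.79).

Where does the transition state lie? The transition state comes at 49% of the stretch of the path in which the bonds change.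

Again C4-C6 and S1-C8 are the bonds to read. 50% into the stretch of the path in which the bonds change, the electronic energy at B3LYP-D3(BJ)/def2-SVP in the gas phase stands at 20.6 kcal/mol above the minimum at the reactant end of the path; C4-C6 is 2.08 Å long (bond order 0.41), S1-C8 is 2.33 Å long (0.45). At 50% of that stretch the path is not yet at its end: the energy there lies 27.5 kcal/mol above the minimum at the product end of the path. The calculation gives a -6.9 kcal/mol reaction energy between the minima at the two ends of the path, in electronic energy at B3LYP-D3(BJ)/def2-SVP in the gas phase.

How high is the barrier? The calculation arrives at a barrier that comes to 26.7 kcal/mol above the minimum at the reactant end of the path, in electronic energy at ωB97M-V/def2-TZVP//B3LYP-D3(BJ)/def2-SVP in the gas phase. Beside it stands a barrier that comes to 20.6 kcal/mol above the minimum at the reactant end of the path, in electronic energy at B3LYP-D3(BJ)/def2-SVP in the gas phase. The blind forecast of 29.0 kcal/mol for the barrier in electronic energy above the minimum at the reactant end of the path at B3LYP-D3(BJ)/def2-SVP in the gas phase came out 8.4 kcal/mol too high.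

How do C4-C6 and S1-C8 keep pace along the stretch? C4-C6 has made half of its change by 54% of the stretch of the path in which the bonds change, and S1-C8 has made half of its change by 48% of that stretch. Concerning the sequence of these bonds, the blind forecast that S1-C8 would change before C4-C6 along the path has the numbers leaning for it: they put S1-C8 ahead, though not by enough on every measure for a firm call. For the position of the saddle point, the blind forecast that the transition state would be central holds: at the transition state the two forming and breaking bonds stand, on average, at 46% of their change in bond order; under 40% counts as early and over 60% as late, so it is central; the per cent of the stretch measures something else, the place on the way.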